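I start at the reactant end, with both molecules whole and all bonds as drawn. The first partner is `COC(=O)[C:1](C(C)=O)=[N+:5]=[N-:7]`. Its C1 carries a methyl ester group, an acetyl group and the diazo unit, in which C1 is bonded to N5 and N5 to the terminal N7. N5 is drawn with a positive formal charge, N7 with a negative one. The other partner is `FC(F)(F)[C:3]#[CH:8]`. It is an alkyne. C3 bears the trifluoromethyl group, C8 bears a hydrogen.

Now I read the product, `COC(=O)[C@@:1]1(C(C)=O)[N:5]=[N:7][CH:8]=[C:3]1C(F)(F)F`. I walk around the ring: C1, N5, N7, C8, C3, and back to C1. That is a five-membered ring. C1 keeps its ester and its acetyl group and now has four single bonds. The formal charges on the two nitrogens are gone.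

I list what has to happen. C1-C3 forms. N7-C8 forms. The triple bond C3-C8 drops to a double bond. I write the whole change down once: `COC(=O)[C:1](C(C)=O)=[N+:5]=[N-:7].FC(F)(F)[C:3]#[CH:8]>>COC(=O)[C@@:1]1(C(C)=O)[N:5]=[N:7][CH:8]=[C:3]1C(F)(F)F`.

That leaves me with questions. Where on the way does the transition state lie? How high is it? Do the two new bonds change in one go, and how far has each come at the top? I commit to no answer yet and walk the path.

I need conventions before any number. For the energies, the level is B3LYP-D3(BJ)/def2-SVP in the gas phase and the energies are given in electronic energy, unless something else is named; a barrier is counted from the complex of the two partners. For the bonding, by bond order is meant the Wiberg bond order in the IAO basis, by charge the IAO charge.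

I look near the start of the stretch, at the two gaps that must close, one at carbon and one at nitrogen. The computed path tells me that at 4% of the stretch of the path in which the bonds change the electronic energy at B3LYP-D3(BJ)/def2-SVP in the gas phase is 13.4 kcal/mol above the complex of the two partners, with C1-C3 at 2.64 Å (bond order 0.06), N7-C8 at 2.48 Å (0.07).

Next question: where is the top? In the calculation, the transition state comes at 40% of the stretch of the path in which the bonds change. As for its character, judged by how far the bond changes have come, the transition state is early. Its height comes out as a barrier in electronic energy above the complex of the two partners at B3LYP-D3(BJ)/def2-SVP in the gas phase that comes to 23.6 kcal/mol. On the same geometries, the second method yields a barrier in electronic energy above the complex of the two partners at ωB97M-V/def2-TZVP//B3LYP-D3(BJ)/def2-SVP in the gas phase that comes to 27.4 kcal/mol.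

Now the two new bonds against each other. Which has come further at the top? The bond orders say that at the transition state, N7-C8 and C1-C3 are about equally far along. I also want the midpoint of each bond's own change. For the carbon-carbon contact, C1-C3 reaches half of its change at 55% of the stretch of the path in which the bonds change. For the nitrogen-carbon contact, N7-C8 reaches half of its change at 53% of that stretch. Is there any pause on the way, any second act? Over its whole length, the path has a single stage.

One look remains, on the product side of the top. There I watch the same two distances and the energy again. The calculation finds that at 73% of the stretch of the path in which the bonds change the electronic energy at B3LYP-D3(BJ)/def2-SVP in the gas phase is 5.0 kcal/mol above the complex of the two partners, with C1-C3 at 1.90 Å (bond order 0.73), N7-C8 at 1.73 Å (0.82).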